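`C/[N:5]=[N+:1](\C)[N-:9]C.C[Se][CH:3]=[CH2:6]>>C[Se][C@H:3]1[N:9](C)[N:1](C)[N:5](C)[CH2:6]1`

`C/[N:5]=[N+:1](\C)[N-:9]C.N#CC[CH:3]=[CH2:6]>>C[N:5]1[N:1](C)[N:9](C)[C@@H:3](CC#N)[CH2:6]1`

One class holds both reactions shown: taken from left to right as drawn, either one is a 1,3-dipolar cycloaddition of an azimine to an alkene.

The methylseleno member and the cyanomethyl member start from the same azimine, a chain of three nitrogens, N5, N1 and N9, each carrying a methyl group, with the plus charge drawn on N1 and the minus charge on N9. Each member pairs it with an alkene whose double bond runs between C3 and C6, with C6 a plain methylene end. On the right-hand side of each stands one molecule, a saturated ring of five atoms: N5, N1, N9, C3 and C6. Two bonds form, the same in both members: N5-C6 and N9-C3. No pair of atoms comes apart. N5-N1 drops to a single bond, C6-C3 drops to a single bond, and the drawn charges on N1 and N9 are gone. The one group that changes sits on C3. In the methylseleno member, selenium is bonded straight to C3. In the cyanomethyl member, a methylene carbon is bonded to C3 and carries the cyano group, one carbon off C3. On the left-hand side that group stands on an alkene carbon, and on the right-hand side on the ring carbon bonded to N9.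

In the solvent model no structure is relaxed again: reactants and products stand as optimised in the gas phase; one definition serves both members: right-hand side less left-hand side, taken between the separate, relaxed molecules of the two sides; a difference of 1.0 kcal/mol or less is too close to call; above that, the lower reaction energy is the more negative or less positive one; neither the kind of energy nor the level changes: each number is an electronic reaction energy at B3LYP-D3(BJ)/def2-SVP.

In the gas phase the reaction energy of the methylseleno member is -32.2 kcal/mol and that of the cyanomethyl member -34.4 kcal/mol: a difference of 2.2 kcal/mol, and the cyanomethyl member lies lower.

The methylseleno member's reaction energy in a conductor-like polarizable continuum model of acetonitrile amounts to -28.2 kcal/mol, the cyanomethyl member's to -31.3 kcal/mol; the difference comes to 3.1 kcal/mol, and the lower value belongs to the cyanomethyl member.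

Run the cyanomethyl member's reaction forwards and the methylseleno member's backwards, on paper: the energy of that exchange is the cyanomethyl member's reaction energy less the methylseleno member's.

On going from the gas phase to the conductor-like model of acetonitrile the reaction energy of the methylseleno member shifts by +4.0 kcal/mol, the one of the cyanomethyl member by +3.1 kcal/mol; that takes the difference from -2.2 kcal/mol to -3.1 kcal/mol: a change of 0.9 kcal/mol.

For 289 pairs from 214 reactions of the class, the median shift of a reaction energy is 6.1 kcal/mol in size, the median change of a difference 1.0 kcal/mol; eight in ten differences change by 1.7 kcal/mol or less; a lower member can be named in the gas phase in 224 pairs: in the conductor-like model of acetonitrile the same member is lower in 193, the other in 1, and the call is too close in 30; this pair was itself counted.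

In the case of one more pair from this class, the difference in the gas phase is kept as the estimate in the conductor-like model of acetonitrile, with 1.7 kcal/mol either way covering eight cases out of ten; the lower member stays the lower in 193 of 224 pairs that can be ranked; the 1.0 kcal/mol of a difference compares with 6.1 kcal/mol for a reaction energy on its own: at least double; agreement between the two settings is counted; the accuracy of the continuum model is a separate matter.

Carried over unchanged, this pair's difference would be off by 0.9 kcal/mol, within the 1.7 kcal/mol allowed; the ranking is the same both times: the cyanomethyl member lies lower in the gas phase and in the conductor-like model of acetonitrile.

How often such an estimate holds was counted on some computed cases of the class; for further cases it may hold less often.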